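We begin with what the forecaster could see: the structures and the bonds that change, and no number of the calculation. On the board we write the step: `Br[C:3](=[CH:4]/[CH:1]=[CH2:11])/[CH:8]=[CH:5]\[CH3:10]>>Br[C:3](/[CH:4]=[CH:1]\[CH3:11])=[CH:8]/[CH:5]=[CH2:10]`. Let us read it slowly. H10 sits on the methyl carbon C10 at one end of the chain, C11 is the methylene end at the other, and the bromine sits on C3 in the middle. The bond H10-C11 forms and H10-C10 breaks. C10-C5, C8-C3 and C4-C1 each rise to a double bond, while C5-C8, C3-C4 and C1-C11 each drop to a single bond. Read without labels, reactant and product are one and the same molecule. The step drawn here, read from left to right, is a [1,7]-sigmatropic hydrogen shift.

Now we follow the forecaster. The forecaster reasoned that the two sides were the same molecule. It concluded that the profile would be symmetric and that the transition state would be exactly central. The forecaster expected the two partial bonds to H10 to have identical length. The forecaster pictured a helical cyclic array with H10 shared between C10 and C11. It expected each partial bond to be stretched. It also expected each to be shorter than in a linear three-centre transfer because the helical geometry should keep the two ends close. For the barrier, the forecaster judged that the bromine on C3 would have a small effect. It argued that the main cost would be twisting the chain into the helix and giving up part of the conjugation. It expected a further cost for folding the most stable extended conformer into the reactive shape.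

Let us turn to the calculation and begin at the hydrogen. Starting from the reactant, the optimised structure has an H10-C10 distance of 1.11 Å at the reactant end of the path. At the transition state we find an H10-C10 distance of 1.37 Å at the transition state. The forecast of 1.45 Å for H10-C10 was 0.08 Å too long, which counts as a hit. On the receiving side the same structure has an H10-C11 distance of 1.37 Å. The forecast of 1.45 Å for H10-C11 was 0.08 Å too long, which counts as a hit. The shift closes with an H10-C11 distance of 1.11 Å at the product end of the path.

Next we want a measure of how far the bonds have come, and we fix our terms: charges are IAO charges and bond orders are Wiberg bond orders in the IAO basis. The migrating atom carries a charge of 0.14 e on H10 at the reactant end of the path and a charge of 0.16 e on H10 at the transition state. At the two termini we note a charge of -0.39 e on C10 at the reactant end of the path and a charge of -0.33 e on C10 at the transition state, then a charge of -0.28 e on C11 at the reactant end of the path and a charge of -0.33 e on C11 at the transition state. Around H10 the computed structure has H10-C10 with a bond order of 0.45 and H10-C11 with a bond order of 0.45. Along the chain we find C10-C5 with a bond order of 1.37, C8-C3 with a bond order of 1.40 and C4-C1 with a bond order of 1.45. Opposite them stand C5-C8 with a bond order of 1.44, C3-C4 with a bond order of 1.40 and C1-C11 with a bond order of 1.37. In terms of progress, H10-C10 has covered 52% of the way to its product bond order, and H10-C11 has covered 48% of the way to its product bond order. On average the two forming and breaking bonds stand at 50% of their change in bond order. The step has a synchronicity of 0.96 at the transition state. The blind forecast that the transition state would be central holds: the saddle point is central.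

That leaves the energy, and we state our convention: energies are given in free energy (low modes after Grimme, 1 M) at B3LYP-D3(BJ)/def2-SVP in the gas phase, unless something else is named, and a barrier is counted from the reactant at its lowest located minimum. The path has a single stage. Between the two sides the calculation gives a reaction energy in free energy (low modes after Grimme, 1 M) between the separate, relaxed molecules of the two sides at B3LYP-D3(BJ)/def2-SVP in the gas phase that comes to 0.0 kcal/mol. Going from the gas phase to the SMD (solvation model based on density) continuum model of acetonitrile at B3LYP-D3(BJ)/def2-SVP, in electronic energy, moves the barrier, counted from the reactant at its lowest located minimum, by 0.3 kcal/mol, which counts as about the same. Going from the gas phase to the SMD (solvation model based on density) continuum model of toluene at B3LYP-D3(BJ)/def2-SVP, in electronic energy, moves the barrier, counted from the reactant at its lowest located minimum, by 0.2 kcal/mol, which counts as about the same. We write up the other functionals next, beginning with a barrier in free energy (low modes after Grimme, 1 M) above the reactant at its lowest located minimum at M06-2X/def2-TZVP//B3LYP-D3(BJ)/def2-SVP in the gas phase that comes to 25.8 kcal/mol. Beneath it on the board goes a barrier in free energy (low modes after Grimme, 1 M) above the reactant at its lowest located minimum at B3LYP/6-31G(d)//B3LYP-D3(BJ)/def2-SVP in the gas phase that comes to 22.6 kcal/mol. Then comes a barrier in free energy (low modes after Grimme, 1 M) above the reactant at its lowest located minimum at B3LYP-D3(BJ)/6-31G(d)//B3LYP-D3(BJ)/def2-SVP in the gas phase that comes to 21.3 kcal/mol. Our reference entry is a barrier in free energy (low modes after Grimme, 1 M) above the reactant at its lowest located minimum at B3LYP-D3(BJ)/def2-SVP in the gas phase that comes to 20.0 kcal/mol. The blind forecast of 26.0 kcal/mol for the barrier in free energy (low modes after Grimme, 1 M) above the reactant at its lowest located minimum at B3LYP-D3(BJ)/def2-SVP in the gas phase was 6.0 kcal/mol too high.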